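The bonds to make in `CC(C)/[CH:4]=[S+:6]/[O-:7].c1ccc(C[C:8]#[CH:5])nc1>>CC(C)[C@H:4]1[S:6][O:7][C:8](Cc2ccccn2)=[CH:5]1` are C4-C5 and O7-C8. C4 sits in `CC(C)/[CH:4]=[S+:6]/[O-:7]`, double-bonded to S6, and S6 carries O7, drawn with the negative charge. C5 and C8 are the two ends of the triple bond in `c1ccc(C[C:8]#[CH:5])nc1`. As drawn, nothing comes apart outright: C4-S6 drops to a single bond, C5-C8 drops to a double bond, and the chain C4, S6, O7, C8, C5 closes into a ring of five atoms.

Now the one change. The alkyne above has a 2-pyridyl group on the methylene attached to C8, and its counterpart `FC(F)(F)C[C:8]#[CH:5]` has a trifluoromethyl group on that same methylene. Everything else stays as it was. The group sits on no reacting atom: it stands one carbon away from C8, where the new bond to O7 forms. What does this swap do to the barrier? Do O7-C8, the new bond closest to the change, and the charges at its two ends respond? How evenly do the two new bonds form in each member?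

What follows is electronic energy at ωB97M-V/def2-TZVP on geometries from B3LYP-D3(BJ)/def2-SVP in the gas phase, with each barrier counted from the separated molecules, wherever nothing else is named. In the calculation, from the trifluoromethyl member to the 2-pyridyl member the barrier in electronic energy above the separated molecules at ωB97M-V/def2-TZVP//B3LYP-D3(BJ)/def2-SVP in the gas phase goes up by 1.1 kcal/mol, from 19.2 kcal/mol to 20.3 kcal/mol.

Now the two transition states, side by side. Charges are IAO charges and bond orders are Wiberg bond orders in the IAO basis, at B3LYP-D3(BJ)/def2-SVP. The transition state is early in both members. The two members are about the same in the mean share of their change in bond order that the two forming bonds have made, the charge on C4 and the charge on C5, all at the transition state.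

Start with O7, the oxygen end of O7-C8: the charge on O7 at the transition state of the trifluoromethyl member, -0.73 e, is more positive than that at the transition state of the 2-pyridyl member, -0.76 e. At the carbon end, the two transition states show C8 with a charge of 0.05 e at the transition state of the trifluoromethyl member and C8 with a charge of 0.07 e at the transition state of the 2-pyridyl member. Which new bond has come further in the 2-pyridyl member? At the transition state of the 2-pyridyl member, C4-C5 is further along than O7-C8. How evenly do the bonds change? The synchronicity at the transition state of the trifluoromethyl member, 0.78, is larger than that at the transition state of the 2-pyridyl member, 0.70.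

Each step ends in a ring, `CC(C)[C@@H]1C=C(Cc2ccccn2)OS1` on one side and `CC(C)[C@@H]1C=C(CC(F)(F)F)OS1` on the other. For these two products, the reaction energy in electronic energy between the separate, relaxed molecules of the two sides at ωB97M-V/def2-TZVP//B3LYP-D3(BJ)/def2-SVP in the gas phase for the trifluoromethyl member, -55.0 kcal/mol, and that for the 2-pyridyl member, -54.7 kcal/mol, are about the same.

Last, the barrier once again: the barrier in electronic energy above the separated molecules at B3LYP-D3(BJ)/def2-SVP in the gas phase for the trifluoromethyl member, 8.9 kcal/mol, and that for the 2-pyridyl member, 8.2 kcal/mol, are about the same.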